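`[CH-:4]=[N+:1]=[CH2:6].C[CH3:8]`

Reading the reacting atoms as drawn: C8 in ethane carries a methyl group and the hydrogen H8, C6 is a methylene end of a three-atom chain, and C4, the other end of that chain, carries one hydrogen. The reaction as a whole: `[CH-:4]=[N+:1]=[CH2:6].C[CH3:8]>>C[CH2:8][CH2:6][N:1]=[CH2:4]`. The steps of one class all share one pattern of changing bonds between the same elements; in this step a carbon-carbon bond forms, a carbon-hydrogen bond forms, a carbon-hydrogen bond breaks and a carbon-nitrogen double bond becomes a single bond; the members are steps that start from two molecules, taken from a public data set and computed anew. For the class it counts which bonds change and which of them share an atom, nothing else in the molecules; no member has more than 9 non-hydrogen atoms. N1 stands in the middle of that chain with a double bond to each carbon; it has a formal plus charge, C4 has a formal minus charge, and the molecule `[CH-:4]=[N+:1]=[CH2:6]` is neutral overall. Ethane, `C[CH3:8]`, has no charge and no multiple bond, and its two carbons are equivalent as drawn. Two bonds form and one breaks. C8-H8 breaks and H8 ends up on C4, in the new bond C4-H8. C8-C6 forms, joining the two molecules, and C6-N1 drops to a single bond. The product, `[CH2:4]=[N:1][CH2:6][CH2:8]C`, is an imine with no formal charges: C4 now bears two hydrogens, C8 bears C6 in place of H8, and N1 carries a new propyl chain through C6. Both barriers are electronic energies in the gas phase, counted from the separated molecules, on geometries from B3LYP-D3(BJ)/def2-SVP. At B3LYP/def2-SVP this step's barrier is 43.6 kcal/mol, at B3LYP-D3(BJ)/def2-SVP 39.3 kcal/mol: a move by -4.3 kcal/mol. Among the 54 steps of its class computed alike the median move is -5.5 kcal/mol; between -7.0 kcal/mol and -4.3 kcal/mol lie eight of ten: this step lies at the upper edge of that span. To estimate the barrier at B3LYP-D3(BJ)/def2-SVP of a next step computed alike, take its barrier at B3LYP/def2-SVP, add the median of the class and keep 1.5 kcal/mol as allowance; eight of ten or more of the counted steps lay inside. With nothing added this step's barriers at B3LYP/def2-SVP and at B3LYP-D3(BJ)/def2-SVP lie 4.3 kcal/mol apart; the sum with the median, 38.1 kcal/mol, is 1.2 kcal/mol off, within the allowance. This step is one of the 54 steps counted.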